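Question: how high is the barrier for the addition of `[N-:9]=[N+:7]=[O:8]` to `CC(C)N1C(=O)[CH:1]=[CH:4]C1=O`, and what does that number depend on?

Read the structures as drawn. C1 and C4 are the two ends of a double bond inside a five-membered imide ring. Each of them carries one hydrogen and sits next to a carbonyl group, and the ring nitrogen bears an isopropyl group. The other molecule is a chain of three atoms, N9, N7 and O8, with N7 in the middle. O8-C1 forms and N9-C4 forms, and the product is `CC(C)N1C(=O)[C@H]2N=NO[C@H]2C1=O`, in which a second ring is fused onto the imide.

The forecaster reasoned that this three-atom partner would be reluctant to react, and that it would have to bend before either end could bond. It thought the two carbonyl groups would help the double bond to accept the terminal nitrogen. The bond to oxygen was expected to be weak. The forecaster concluded that the climb should exceed that of commoner partners of this kind. For the reaction energy it argued that the product would keep a weak nitrogen-oxygen bond, and that the double bond would give up its conjugation with both carbonyl groups.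

A convention comes before any energy: energies are given in electronic energy at ωB97M-V/def2-TZVP//B3LYP-D3(BJ)/def2-SVP in the gas phase, unless something else is named, and a barrier is counted from the separated molecules. On the height of the saddle point, the blind forecast of 29.0 kcal/mol for the barrier in electronic energy above the separated molecules at ωB97M-V/def2-TZVP//B3LYP-D3(BJ)/def2-SVP in the gas phase was 0.1 kcal/mol too low, which counts as a hit. As for the balance between the two sides, the blind forecast of -11.0 kcal/mol for the reaction energy in electronic energy between the separate, relaxed molecules of the two sides at ωB97M-V/def2-TZVP//B3LYP-D3(BJ)/def2-SVP in the gas phase was 3.0 kcal/mol too low.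

Now the level of theory is varied: keeping the structures of the saddle point and of the minima on both sides as B3LYP-D3(BJ)/def2-SVP gave them, the barrier in electronic energy above the separated molecules in the gas phase is 24.3 kcal/mol at B3LYP-D3(BJ)/def2-SVP, 22.1 kcal/mol at B3LYP-D3(BJ)/6-31G(d), 26.8 kcal/mol at M06-2X/6-31G(d) and 29.1 kcal/mol at ωB97M-V/def2-TZVP. Against the geometry's own level, going from B3LYP-D3(BJ)/def2-SVP to B3LYP-D3(BJ)/6-31G(d)//B3LYP-D3(BJ)/def2-SVP, in electronic energy in the gas phase, lowers the barrier, counted from the separated molecules, by 2.2 kcal/mol. With the other functional, going from B3LYP-D3(BJ)/def2-SVP to M06-2X/6-31G(d)//B3LYP-D3(BJ)/def2-SVP, in electronic energy in the gas phase, raises the barrier, counted from the separated molecules, by 2.5 kcal/mol.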